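I start with the ring as drawn: `O[N:4]1[CH:7]=N[NH:5][NH:2]1`. It has five members. N4 carries a hydroxyl group and is bonded to C7 on one side and to N2 on the other. C7 bears one hydrogen and has a double bond to an unlabelled nitrogen. That nitrogen is bonded to N5. N5 carries a hydrogen, and so does its neighbour N2, which leads back to N4.

Now the products. One is `[H]/[N:2]=[N:4]\O`, which keeps N2, N4 and the hydroxyl group. The other is `N1=[CH:7][NH:5]1`, a three-membered ring made of C7, the unlabelled nitrogen and N5. I read off what must happen. N5-C7 forms, and that closes the small ring. N4-C7 breaks. N2-N5 breaks. N4-N2 is drawn single in the reactant and double in the product, so it rises to a double bond. The reacting atoms N5, C7, N4 and N2 make up a ring of four atoms at the transition state.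

My questions. Where on the path does the transition state lie? Do the three bonds change in one motion or one by one, and in which sequence? How high is the barrier?

I fix my terms: by bond order is meant the Wiberg bond order in the IAO basis, by charge the IAO charge. On energies, what follows is electronic energy at B3LYP-D3(BJ)/def2-SVP in the gas phase wherever nothing else is named, with each barrier counted from the minimum at the reactant end of the path.

I go to the top of the path and look at all three bonds there, the new contact across the ring and the two old ring bonds. In the calculation, at 10% of the stretch of the path in which the bonds change the electronic energy at B3LYP-D3(BJ)/def2-SVP in the gas phase is 83.4 kcal/mol above the minimum at the reactant end of the path, with N5-C7 at 1.64 Å (bond order 0.59), N4-C7 at 1.53 Å (0.86), N2-N5 at 1.47 Å (0.95). As for its place, the transition state comes at 10% of the stretch of the path in which the bonds change. I note the verdict on that: judged by how far the bond changes have come, the transition state is early.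

Next I move on toward the product end. The thing to watch now is the pair of ring bonds that must open, N2-N5 and N4-C7, and whether the three-membered ring is closed. The computed path shows that at 50% of the stretch of the path in which the bonds change the electronic energy at B3LYP-D3(BJ)/def2-SVP in the gas phase is 72.5 kcal/mol above the minimum at the reactant end of the path, with N5-C7 at 1.43 Å (bond order 0.92), N4-C7 at 1.56 Å (0.80), N2-N5 at 1.96 Å (0.45).

Now the sequence, bond by bond. For the new bond against the nitrogen-nitrogen bond, along the path N2-N5 lags behind N5-C7. For the two bonds that open, along the path N4-C7 lags behind N2-N5. Is there a resting place between these events? The calculation finds that the path runs in two stages through a single transition state, with no minimum between them.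

The height remains. The top of this path stands for an 83.4 kcal/mol barrier in electronic energy above the minimum at the reactant end of the path at B3LYP-D3(BJ)/def2-SVP in the gas phase. Energies recomputed on the same geometries yield a 79.0 kcal/mol barrier in electronic energy above the minimum at the reactant end of the path at ωB97M-V/def2-TZVP//B3LYP-D3(BJ)/def2-SVP in the gas phase.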